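Look at what sits on and next to the reacting atoms in this drawing: `CC(C)(C)c1ccc[n:4][c:3]1[N:9]=[N+:2]=[N-:8]>>CC(C)(C)c1ccc[n:4]2[c:3]1[n:9][n:2][n:8]2`. As drawn, from left to right, this step is an azide-tetrazole ring closure. What is the molecule on the left? It is a pyridine ring carrying two groups on neighbouring carbons. C3, the carbon beside the ring nitrogen N4, bears the azide group, a chain of three nitrogens joined to C3 through N9. N2 is the middle nitrogen of that chain, with a formal plus charge, and N8 is its outer end, with a formal minus charge. The ring carbon on the other side of C3 bears a tert-butyl group. And the molecule on the right? It is an isomer of the left-hand one, with two fused rings: a five-membered ring of four nitrogens and one carbon shares C3 and N4 with the six-membered ring. Which bond is new? N4-N8 forms, joining the outer end of the azide chain to the ring nitrogen, and this one bond closes the five-membered ring. Which bond is gone? None breaks as drawn. C3-N9, a single bond on the left, gains double-bond character on the right. What becomes of the formal charges on N2 and N8? The right-hand molecule is drawn with none.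

In this class one molecule becomes another; the two reaction energies told here are taken between the reactant and the product, each at its lowest located minimum, as the product side's energy less the reactant side's; the geometries, the harmonic frequencies and the energies all come from one level, B3LYP-D3(BJ)/def2-SVP in the gas phase; 298.15 K, every species an ideal gas at 1 atm. A correction of +2.1 kcal/mol leads from this step's reaction energy of -3.0 kcal/mol in electronic energy to -0.9 kcal/mol in free energy. By itself the entropy term is +1.7 kcal/mol: no molecule is gained or lost, so little free motion is traded for vibration or back; zero-point energy and thermal enthalpy make up the other +0.4 kcal/mol of the correction. Taking every class together, over 14,077 computed steps in which one molecule becomes another, none larger than 26 non-hydrogen atoms, 0.0 kcal/mol is the median correction, and from -1.7 kcal/mol to +2.8 kcal/mol lie four in five; a step of an unknown class can go by its electronic reaction energy alone, give or take 2.8 kcal/mol. Among 401 counted steps of this class the median correction is +2.2 kcal/mol; +1.9 kcal/mol to +2.7 kcal/mol holds four in five; the step told here stands inside that range. To estimate the reaction energy in free energy of a further step of this class, add 2.2 kcal/mol to its electronic reaction energy and allow 0.5 kcal/mol (how far that range reaches from its median); the two margins come from how far the corrections scatter; the error of the level itself is in neither. Worked on this step, the rule by the count of molecules keeps -3.0 kcal/mol; computed: -0.9 kcal/mol; 2.1 kcal/mol apart, inside the count's margin of 2.8 kcal/mol. The class's rule on this step: -3.0 kcal/mol plus 2.2 kcal/mol gives -0.8 kcal/mol, 0.1 kcal/mol from the computed -0.9 kcal/mol, inside the class's margin of 0.5 kcal/mol; the nearer estimate is the class's.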